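What does one methyl group on the migrating carbon do to a four-membered acyl shift? I begin with the structures.

The hydrogen member is `C[C:1](=[O:5])[C:9](O)(O)[CH:2]=O`. C9 carries two hydroxy groups and sits between two carbonyl carbons, C1 and C2. In the product, `C[C:1]([O:5][CH:2]=O)=[C:9](O)O`, C2 is bonded to O5. I read off the changes. C2-O5 forms. C9-C2 breaks. C9-C1 rises to a double bond. C1-O5 drops to a single bond. The reacting atoms C1, O5, C2 and C9 form a ring of four atoms at the saddle point.

The methyl member is `C[C:1](=[O:5])[C:9](O)(O)[C:2](C)=O`, and it gives `C[C:1]([O:5][C:2](C)=O)=[C:9](O)O`. The bond changes are the same four. The one change is the group on C2: hydrogen in one member, methyl in the other. C2 is the atom that gives up its bond to C9 and takes up a bond to O5. The varied group stands directly on a reacting atom.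

I put down my questions. How high is each barrier? What charge does C2 carry at each saddle point? How evenly do the bonds change? What is the energy of each product side?

I need energies now, and I fix the convention: energies are given in electronic energy at B3LYP-D3/TZVP in the gas phase, unless something else is named, and a barrier is counted from the reactant as the data set optimised it on its own. The energies are the RGD1 data set's own, at B3LYP-D3/TZVP; the set assigned each saddle point to its reaction with a trained classifier and reports no path followed from any of them at a DFT level; bond orders and charges are ours, at B3LYP-D3(BJ)/def2-SVP on the data set's geometries.

On the barrier, the computed result is that from the hydrogen member to the methyl member the barrier in electronic energy at B3LYP-D3/TZVP in the gas phase (above the reactant as the data set optimised it on its own) goes up by 4.6 kcal/mol, from 47.0 kcal/mol to 51.6 kcal/mol.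

Next I look at the two saddle points. One note on terms: by bond order is meant the Wiberg bond order in the IAO basis, by charge the IAO charge, at B3LYP-D3(BJ)/def2-SVP on the data set's geometries.

The group stands on C2. I ask about C2 itself. What charge sits there? In the computed structures the charge on C2 at the transition state of the hydrogen member, 0.27 e, is more negative than that at the transition state of the methyl member, 0.41 e.

Then the two bonds at C2, namely C2-O5 and C9-C2. How much of their change have they made, and what about the other ring atoms? On these points the two members are about the same in the mean share of their change in bond order that the two forming and breaking bonds have made, the charge on C9, the charge on O5 and the synchronicity, all at the transition state.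

Where does each saddle point stand between its two sides? By the bond orders, the transition state is central in both members.

One question remains, the energy of the step as a whole. For the two product sides, the reaction energy in electronic energy at B3LYP-D3/TZVP in the gas phase (between the molecules of the two sides, each as the data set optimised it on its own) for the hydrogen member, -0.4 kcal/mol, is lower than that for the methyl member, 2.4 kcal/mol.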